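`[CH2:8]=[N+:2]=[N-:1].O=C(C(F)(F)F)[C:4]1=[CH:3]CCC1`

The forecaster thought of the trifluoroacetyl group on C4 the moment it saw `[CH2:8]=[N+:2]=[N-:1].O=C(C(F)(F)F)[C:4]1=[CH:3]CCC1>>O=C(C(F)(F)F)[C@:4]12CCC[C@H:3]1[N:1]=[N:2][CH2:8]2`. It reasoned that this group should make the alkene electron-poor.

The step drawn here, read from left to right, is a 1,3-dipolar cycloaddition of a diazo compound to an alkene. Partner A is `[CH2:8]=[N+:2]=[N-:1]`, which bears N1, N2 and C8, and partner B is `O=C([C:4]1=[CH:3]CCC1)C(F)(F)F`, which bears C3 and C4. As drawn, C8-C4 forms at the carbon that bears the trifluoroacetyl group, and N1-C3 forms at the carbon that bears a hydrogen. C4-C3 drops to a single bond, as does C8-N2. The new five-membered ring holds C4, C3, N1, N2 and C8, and it shares C4 and C3 with the carbocycle of partner B.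

The forecaster reasoned that the main interaction should be donation from a filled orbital of partner A into the empty orbital of partner B. It reasoned that this empty orbital should have its larger coefficient on C3, so C8 would naturally seek C3. The forecaster judged that the drawn pairing of C8 with C4 would work against that orbital polarization. It also judged that the pairing would work against the substitution at C4, which should become quaternary. It concluded that the barrier should stand above that of the matched sense. The trifluoroacetyl group should still keep the alkene reactive enough for a feasible step. The forecaster expected the two new bonds to form more evenly than in a strongly polarized addition, since the electronic preference would be mismatched. It expected C8-C4 to be slightly longer than N1-C3 at the transition state. The approach of C8 to the substituted C4 should be the slower one. It reasoned that long bonds and an exothermic ring closure should make the transition state early.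

The calculation can now speak to each of these points. For all that follows, unless the sentence names something else, read every energy as electronic energy at ωB97M-V/def2-TZVP on geometries from B3LYP-D3(BJ)/def2-SVP in the gas phase and every barrier as measured from the separated molecules. The step as a whole carries a reaction energy that comes to -36.4 kcal/mol between the separate, relaxed molecules of the two sides, in electronic energy at ωB97M-V/def2-TZVP//B3LYP-D3(BJ)/def2-SVP in the gas phase.

How high is the climb to the saddle point? Two continuum descriptions of the surroundings can be taken up at the outset. Going from the gas phase to the SMD (solvation model based on density) continuum model of acetonitrile at B3LYP-D3(BJ)/def2-SVP, in electronic energy, moves the barrier, counted from the separated molecules, by 0.5 kcal/mol: the two values count as about the same. Going from the gas phase to the SMD (solvation model based on density) continuum model of toluene at B3LYP-D3(BJ)/def2-SVP, in electronic energy, moves the barrier, counted from the separated molecules, by 0.0 kcal/mol: the two values count as about the same. The electronic method is the next variable to examine. Level after level on the same structures (the saddle point and the minima on both sides, from B3LYP-D3(BJ)/def2-SVP), the barrier in electronic energy above the separated molecules in the gas phase reads 8.9 kcal/mol at B3LYP-D3(BJ)/def2-SVP, 7.4 kcal/mol at B3LYP-D3(BJ)/6-31G(d), 11.5 kcal/mol at M06-2X/6-311+G(d,p), 9.5 kcal/mol at M06-2X/6-31G(d) and 13.1 kcal/mol at ωB97M-V/def2-TZVP. The blind forecast of 17.0 kcal/mol for the barrier in electronic energy above the separated molecules at ωB97M-V/def2-TZVP//B3LYP-D3(BJ)/def2-SVP in the gas phase was 3.9 kcal/mol too high.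

The path runs in one stage. Its transition state is s-cis: the oxygen of the non-reacting carbonyl group on C4 lies on the same side of its bond to C4 as the double bond C4-C3.

The distances across the reacting ring are the next question. The optimised saddle point has C8-C4 at 2.31 Å at the transition state. The forecast of 2.38 Å for C8-C4 was 0.07 Å too long, which counts as a hit. The other new bond stands at N1-C3 at 2.10 Å. The forecast of 2.28 Å for N1-C3 was 0.18 Å too long. For scale, the path ends with C8-C4 at 1.56 Å at the product end of the path and N1-C3 at 1.48 Å.

The frontier orbitals of the separate molecules offer a view of the partners themselves. Partner A has the HOMO of partner A at -6.1 eV at B3LYP-D3(BJ)/def2-SVP and the LUMO of partner A at -1.4 eV at B3LYP-D3(BJ)/def2-SVP. Partner B has the HOMO of partner B at -7.4 eV at B3LYP-D3(BJ)/def2-SVP and the LUMO of partner B at -2.3 eV at B3LYP-D3(BJ)/def2-SVP. The gap from the HOMO of partner A to the LUMO of partner B at B3LYP-D3(BJ)/def2-SVP, 3.8 eV, is smaller than the gap from the HOMO of partner B to the LUMO of partner A at B3LYP-D3(BJ)/def2-SVP, 6.0 eV.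

Turning to the bonding, by bond order is meant the Wiberg bond order in the IAO basis, by charge the IAO charge, at B3LYP-D3(BJ)/def2-SVP. The saddle point holds a C8-C4 bond order of 0.30 at the transition state and an N1-C3 bond order of 0.39. Bonds present in the reactants enter the same account, with a C8-N2 bond order of 1.32, a C4-C3 bond order of 1.41 and an N2-N1 bond order of 2.24.

How far have the new bonds come along the path? C8-C4 has covered 31% of the way to its product bond order, and N1-C3 has covered 39% of the way to its product bond order. On average the two forming bonds stand at 35% of their change in bond order. The blind forecast that the transition state would be early holds: the saddle point is early.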